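Let us start with what you can read straight off the two drawings. The one partner is `C[C:5]#[N+:1][O-:8]`: a methyl group sits on C5, C5 is drawn with a triple bond to N1, N1 carries a formal positive charge, and O8 at the end carries a formal negative charge. The other partner is `C/[CH:3]=[CH:9]\CO`: C3 and C9 are joined by a double bond, C3 bears a methyl group, and C9 bears a hydroxymethyl group.

What does the product look like? It is `C[C:5]1=[N:1][O:8][C@H:9](CO)[C@@H:3]1C`, a ring of five atoms. Trace it round: C5, N1, O8, C9, C3 and back to C5. The methyl group on C5 is still there, C9 keeps its hydroxymethyl group, and C3 keeps its methyl group.

Which bonds must change, then? Two bonds form. C5-C3 is a new bond, and O8-C9 is a new bond. In the drawings the triple bond C5-N1 becomes a double bond, and C3-C9 drops to a single bond. At the transition state the reacting atoms form a ring of five atoms.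

That leaves you with questions which the drawings cannot answer. Where on the path does the transition state lie? Do the bonds change in one go or in separate stages? How high is the climb?

We need two conventions to follow the path. On the bonds, the bond orders are of Wiberg's kind, in the IAO basis. On the energies, barriers are counted from the complex of the two partners; unless something else is named they are given in electronic energy, in the gas phase, at B3LYP-D3(BJ)/def2-SVP.

Now walk along the path from the reactant end, and keep your eyes on the two gaps that have to close, the one from C5 to C3 and the one from O8 to C9. Take a point on the way up: 24% into the stretch of the path in which the bonds change, the electronic energy at B3LYP-D3(BJ)/def2-SVP in the gas phase stands at 15.7 kcal/mol above the complex of the two partners; C5-C3 is 2.28 Å long (bond order 0.22), O8-C9 is 2.45 Å long (0.15).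

Where is the top? In the calculation, the transition state comes at 30% of the stretch of the path in which the bonds change. And how is that position to be judged? Judged by how far the bond changes have come, the transition state is early.

How high is the top? The path itself shows a barrier in electronic energy above the complex of the two partners at B3LYP-D3(BJ)/def2-SVP in the gas phase that comes to 16.2 kcal/mol. On the same geometries, the second method yields a barrier in electronic energy above the complex of the two partners at ωB97M-V/def2-TZVP//B3LYP-D3(BJ)/def2-SVP in the gas phase that comes to 19.3 kcal/mol.

Next, look for the place where each new bond reaches the midpoint of its change. For the carbon-carbon bond, C5-C3 is half changed at 43% of the stretch of the path in which the bonds change. For the oxygen-carbon bond, O8-C9 is half changed at 55% of that stretch.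

Is there any pause between stages? As to the shape of the whole change, along the path the bonds change in one stage.

Finally, go on past the top toward the ring and look at the same two distances once again: 76% into the stretch of the path in which the bonds change, the electronic energy at B3LYP-D3(BJ)/def2-SVP in the gas phase stands at 10.0 kcal/mol below the complex of the two partners; C5-C3 is 1.64 Å long (bond order 0.88), O8-C9 is 1.96 Å long (0.64).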